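`C1CC[S:8]CC1.[CH3:6][Br:2]`

Two methylene groups sit next to S8 in the first partner, `C1CCSCC1`. Its ring has six members, five carbons and one sulfur. C6 in the second partner, `[CH3:6][Br:2]`, carries three hydrogens and Br2. Neither partner bears a formal charge.

What changes between the two sides? The step runs `C1CC[S:8]CC1.[CH3:6][Br:2]>>C1CC[S+:8]([CH3:6])CC1.[Br-:2]`. As drawn, from left to right, this step is a bimolecular alkylation of a sulfide by an alkyl halide to a sulfonium salt. The S8-C6 bond forms and the C6-Br2 bond breaks. The right side holds a cation with its formal charge on S8, beside a bromide anion.

How high should the climb be, judged from these structures alone? The forecaster reasoned that S8 should be a soft and reasonably strong nucleophile toward a soft methyl carbon. It reasoned that the unbranched carbons beside S8 should leave the sulfur open. The forecaster thought that C6 should be the most accessible kind of electrophilic carbon. It expected bromide to be a good leaving group. The forecaster concluded that the barrier should lie in the range typical of neutral sulfur nucleophiles in polar media.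

And what should the whole step release? The forecaster reasoned that the polar medium should pay much but not all of the price of charge separation. It thought that the new sulfur-carbon bond should be somewhat weaker than the lost carbon-bromine bond. It expected the step to end downhill because the small bromide anion should be strongly solvated.

How high does the calculation put the saddle point? Energies are given in electronic energy at ωB97M-V/def2-TZVP//B3LYP-D3(BJ)/ma-def2-SVP (with p functions on hydrogen) in a conductor-like polarizable continuum model of acetonitrile, unless something else is named, and a barrier is counted from the separated molecules; the geometries were optimised in that medium too. The saddle point of this step carries a 16.9 kcal/mol barrier in electronic energy above the separated molecules at ωB97M-V/def2-TZVP//B3LYP-D3(BJ)/ma-def2-SVP (with p functions on hydrogen) in a conductor-like polarizable continuum model of acetonitrile. On that height: the blind forecast of 22.0 kcal/mol for the barrier in electronic energy above the separated molecules at ωB97M-V/def2-TZVP//B3LYP-D3(BJ)/ma-def2-SVP (with p functions on hydrogen) in a conductor-like polarizable continuum model of acetonitrile lies 5.1 kcal/mol over the calculated value.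

How does the barrier move from one kind of energy to the next? Zero-point energy comes in first and gives a 17.3 kcal/mol barrier in electronic energy with zero-point energy above the separated molecules at ωB97M-V/def2-TZVP//B3LYP-D3(BJ)/ma-def2-SVP (with p functions on hydrogen) in a conductor-like polarizable continuum model of acetonitrile. The enthalpy of activation is the heat that must go in at constant pressure to bring the separated molecules to the saddle point. Here the calculation has a 17.5 kcal/mol barrier in enthalpy above the separated molecules at ωB97M-V/def2-TZVP//B3LYP-D3(BJ)/ma-def2-SVP (with p functions on hydrogen) in a conductor-like polarizable continuum model of acetonitrile. The next kind brings a 26.8 kcal/mol barrier in free energy (harmonic, 1 atm) above the separated molecules at ωB97M-V/def2-TZVP//B3LYP-D3(BJ)/ma-def2-SVP (with p functions on hydrogen) in a conductor-like polarizable continuum model of acetonitrile. The treatment of low modes then gives a 27.8 kcal/mol barrier in free energy (low modes after Grimme, 1 atm) above the separated molecules at ωB97M-V/def2-TZVP//B3LYP-D3(BJ)/ma-def2-SVP (with p functions on hydrogen) in a conductor-like polarizable continuum model of acetonitrile. The standard state comes last, and it brings a 24.9 kcal/mol barrier in free energy (harmonic, 1 M) above the separated molecules at ωB97M-V/def2-TZVP//B3LYP-D3(BJ)/ma-def2-SVP (with p functions on hydrogen) in a conductor-like polarizable continuum model of acetonitrile. With that same choice of standard state, the low-mode treatment gives a 25.9 kcal/mol barrier in free energy (low modes after Grimme, 1 M) above the separated molecules at ωB97M-V/def2-TZVP//B3LYP-D3(BJ)/ma-def2-SVP (with p functions on hydrogen) in a conductor-like polarizable continuum model of acetonitrile.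

What do other functionals give on the same geometries? With the saddle point and the minima on both sides kept as optimised at B3LYP-D3(BJ)/ma-def2-SVP (with p functions on hydrogen), the barrier in electronic energy above the separated molecules in a conductor-like polarizable continuum model of acetonitrile comes to 10.2 kcal/mol at B3LYP-D3(BJ)/ma-def2-SVP (with p functions on hydrogen), 13.0 kcal/mol at PBE0-D3(BJ)/def2-TZVP, 16.8 kcal/mol at ωB97X-D/def2-TZVP and 16.9 kcal/mol at ωB97M-V/def2-TZVP.

Where does the step lead? As for the energy of the whole step, the blind forecast of -4.0 kcal/mol for the reaction energy in electronic energy between the separate, relaxed molecules of the two sides at ωB97M-V/def2-TZVP//B3LYP-D3(BJ)/ma-def2-SVP (with p functions on hydrogen) in a conductor-like polarizable continuum model of acetonitrile lies 5.3 kcal/mol over the calculated value. The step ends with a reaction energy in electronic energy between the separate, relaxed molecules of the two sides at ωB97M-V/def2-TZVP//B3LYP-D3(BJ)/ma-def2-SVP (with p functions on hydrogen) in a conductor-like polarizable continuum model of acetonitrile that comes to -9.3 kcal/mol. The path has a reaction energy in electronic energy between the minima at the two ends of the path at ωB97M-V/def2-TZVP//B3LYP-D3(BJ)/ma-def2-SVP (with p functions on hydrogen) in a conductor-like polarizable continuum model of acetonitrile that comes to -13.2 kcal/mol. It also has a reaction energy in electronic energy between the minima at the two ends of the path at B3LYP-D3(BJ)/ma-def2-SVP (with p functions on hydrogen) in a conductor-like polarizable continuum model of acetonitrile that comes to -13.2 kcal/mol.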